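The question: what is the barrier of this step, and what does that one word stand for?

In `[CH:1]#[N+:3][S-:8].C/[CH:4]=[N:7]/c1ccc(Cl)cc1>>C[C@H:4]1[CH:1]=[N:3][S:8][N:7]1c1ccc(Cl)cc1`, C1 bears a single hydrogen and is joined by a triple bond to N3, which carries a formal positive charge, and N3 is joined to S8, which carries a formal negative charge. In the partner, C4 bears a methyl group and one hydrogen and is double-bonded to N7, and N7 bears the chlorophenyl ring, with the chlorine para to the nitrogen. Two bonds form: C1-C4 and S8-N7. C4-N7 drops to a single bond, and C1-N3 is drawn triple on the left and double on the right. The product as drawn contains a five-membered ring.

As drawn, from left to right, this step is a 1,3-dipolar cycloaddition of a nitrile sulfide to an imine. This way round is computed here as a rival to the other one; whether partners of these two kinds take it in an experiment is not said here.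

Two questions are open. How high is the saddle point between these structures, and how does its height read in each kind of energy? Where does the step end?

For the starting value, the level is ωB97M-V/def2-TZVP//B3LYP-D3(BJ)/def2-SVP in the gas phase and the energies are given in electronic energy, unless something else is named; a barrier is counted from the separated molecules. The saddle point of this step has a barrier of 16.4 kcal/mol in electronic energy above the separated molecules at ωB97M-V/def2-TZVP//B3LYP-D3(BJ)/def2-SVP in the gas phase.

Next in the sequence is the zero-point energy, and the calculation has a barrier of 17.8 kcal/mol in electronic energy with zero-point energy above the separated molecules at ωB97M-V/def2-TZVP//B3LYP-D3(BJ)/def2-SVP in the gas phase. The thermal step to enthalpy brings a barrier of 16.9 kcal/mol in enthalpy above the separated molecules at ωB97M-V/def2-TZVP//B3LYP-D3(BJ)/def2-SVP in the gas phase. Free energy comes next, with a barrier of 28.9 kcal/mol in free energy (harmonic, 1 atm) above the separated molecules at ωB97M-V/def2-TZVP//B3LYP-D3(BJ)/def2-SVP in the gas phase.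

The treatment of low modes after Grimme gives each vibration an entropy between that of a harmonic oscillator and that of a free rotor, closer to the rotor the softer the vibration, while zero-point energy and enthalpy stay harmonic. With this treatment, the same saddle point has a barrier of 29.6 kcal/mol in free energy (low modes after Grimme, 1 atm) above the separated molecules at ωB97M-V/def2-TZVP//B3LYP-D3(BJ)/def2-SVP in the gas phase.

The standard state is the remaining choice. For harmonic vibrations, the computed value is a barrier of 27.0 kcal/mol in free energy (harmonic, 1 M) above the separated molecules at ωB97M-V/def2-TZVP//B3LYP-D3(BJ)/def2-SVP in the gas phase. For the low modes after Grimme, the corresponding value is a barrier of 27.7 kcal/mol in free energy (low modes after Grimme, 1 M) above the separated molecules at ωB97M-V/def2-TZVP//B3LYP-D3(BJ)/def2-SVP in the gas phase.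

That leaves the end of the step. The step has a reaction energy in electronic energy between the minima at the two ends of the path at B3LYP-D3(BJ)/def2-SVP in the gas phase that comes to -17.7 kcal/mol. It also has a reaction energy in electronic energy between the minima at the two ends of the path at ωB97M-V/def2-TZVP//B3LYP-D3(BJ)/def2-SVP in the gas phase that comes to -28.0 kcal/mol.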